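Step to keep in mind: `c1cnc([c:5](n1)[Cl:9])NCc1cccc(NC(=O)NC2CCCC2)c1.C[NH:2]C>>c1(NCc2cccc(c2)NC(NC2CCCC2)=O)nccn[c:5]1[NH+:2](C)C.[Cl-:9]`.

The forecaster reasoned that a neutral pair would have to become a cation and an anion, with nothing in the gas phase to stabilise that charge separation. The drawing shows an attack of a neutral amine on a heteroaryl carbon that bears chlorine.

Reading the drawing: the substrate carries chlorine on C5, a carbon of a six-membered ring that holds two nitrogens. The ring carbon next to C5 bears a secondary amino group, and a methylene and a benzene ring link that group to a urea with a cyclopentyl group. In the dimethylamine, N2 carries two methyl groups and one hydrogen. Two bonds change: C5-N2 forms and C5-Cl9 breaks. In the product, N2 has a formal positive charge and keeps its hydrogen, and Cl9 is chloride.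

The forecaster judged that the ring nitrogens would activate C5 by accepting negative charge. It reasoned that the neighbouring amino group would work against them by donating electron density into the ring. The forecaster concluded that this carbon would be only a moderate electrophile.

For the geometry, the forecaster argued that the amine would have to push in hard before the ring could release chloride. It expected the new C5-N2 bond to be substantially formed at the saddle point. The C5-Cl9 bond should be clearly stretched at that point and should stop short of breaking.

The forecaster thought that the poor support for the separating charges would raise the barrier. It thought the donating amino neighbour would raise it further.

Now to the calculation. Both geometries and energies were taken from OrbMol v2, which is a neural network potential. Energies are gas-phase free energy (Grimme's treatment of low modes, 1 atm and 298 K), measured from the two partners' complex.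

For this step the calculation finds a barrier that comes to 27.6 kcal/mol. The blind forecast of 36.0 kcal/mol for the barrier lay 8.4 kcal/mol too high. The step as a whole comes with a -11.3 kcal/mol reaction energy from the first minimum to the last, where the products stay together as an ion pair. Just one starting conformer and arrangement of the partners was followed.

Next, the saddle point itself. GFN2-xTB gave charges and Wiberg bond orders. The two changing bonds show a bond order of 0.49 for C5-N2 at the transition state and a bond order of 0.74 for C5-Cl9. Across the two partners, the dimethylamine has given up electron density at the transition state, and the substrate has taken up electron density at the saddle point.

Now the lengths. The product has C5-N2 of length 1.46 Å at the path's end, and the saddle point has C5-N2 at 1.81 Å in the transition state. The forecast of 1.72 Å for C5-N2 lay 0.09 Å too short.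

On the chlorine side, the reactant shows C5-Cl9 of length 1.74 Å at the start of the path, and the saddle point shows a C5-Cl9 distance of 1.93 Å at the saddle. The guess of 2.20 Å for C5-Cl9 turned out 0.27 Å too long. The potential was fitted to ωB97M-V with def2-TZVPD. The energy of the saddle point was lowered by three tenths of a kcal/mol, a correction fitted to DFT on related steps.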